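The question is which bonds change in `O=[C:1]=[CH:5]Cl.C1C[CH:9]=[CH:4]O1>>O=[C:1]1[C@H:5](Cl)[C@@H:4]2OCC[C@H:9]12` and what barrier the calculation gives for that change. On the left, `O=[C:1]=[CH:5]Cl` is a ketene with a chlorine and a hydrogen on C5, the carbon next to the carbonyl carbon C1, which bears the oxygen and C5 and nothing else. Its partner `[CH:9]1=[CH:4]OCC1` is a five-membered ring of one oxygen and four carbons, with C4 and C9 as its two alkene carbons. C4 carries the ring oxygen and one hydrogen; C9 carries a ring methylene group and one hydrogen. Two methylene groups link C9 to the ring oxygen, so the alkene lies inside the ring. As drawn, from left to right, this step is a [2+2] cycloaddition of a ketene with an alkene to a cyclobutanone. Two bonds form in this step, and they pair the atoms in one definite way: the new bonds are C5-C4 and C1-C9. So the chlorine-bearing carbon of the ketene joins the oxygen-bearing carbon of the ring, and the carbonyl carbon joins the carbon that carries the methylene group. Each partner gives up a double bond for this: C5-C1 drops to a single bond, and C9-C4 drops to a single bond. The carbon-oxygen double bond at C1 stays as drawn, and so does the carbon-chlorine bond at C5. Nothing leaves: the product `O=[C:1]1[C@H:9]2CCO[C@H:4]2[C@H:5]1Cl` holds every atom of both partners. What is new in it is a four-membered ring of C1, C5, C4 and C9, fused at C4-C9 to the five-membered ring; C1 is now a ketone carbon, and C5, C4 and C9 each keep their one hydrogen, with their configuration specified as drawn. The geometries come from B3LYP-D3(BJ)/def2-SVP; the barriers, electronic energies in the gas phase, count from the complex of the two partners. Counted from the separated molecules this step's barrier at B3LYP-D3(BJ)/def2-SVP is 0.2 kcal/mol: the two first bind to a complex 5.8 kcal/mol below them, and it is from that complex that the climb to the saddle point starts; so the barriers here count from it. Keep basis-set superposition in mind: with a double-zeta basis, partners that sit close use each other's basis functions, so the complex and the saddle point both come out a few kcal/mol too low relative to the separated molecules. Between B3LYP-D3(BJ)/def2-SVP and B3LYP-D3(BJ)/def2-TZVP this step's barrier moves by +1.1 kcal/mol: from 6.0 kcal/mol to 7.1 kcal/mol. Of its class 94 steps are computed alike: for them that move has a median of +1.4 kcal/mol, and eight of ten lie between +0.7 kcal/mol and +2.1 kcal/mol: this step lies inside that span. What to allow for on a next step of this class computed alike: 0.7 kcal/mol around the barrier at B3LYP-D3(BJ)/def2-SVP with the class's median added, as in eight of ten or more of these steps. On this step itself 6.0 kcal/mol with the median added gives 7.4 kcal/mol, 0.3 kcal/mol from the 7.1 kcal/mol at B3LYP-D3(BJ)/def2-TZVP: within that allowance; without the median added the miss is 1.1 kcal/mol; this step is itself among the 94 steps counted.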